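`C[Si](C)(C)[C:3]1=[CH:7][CH2:6]O[CH2:4]1`

Take the bonds that have to be made and broken, H6-H4 against H6-C6 and C4-H4, and read them off the reaction as drawn: `C[Si](C)(C)[C:3]1=[CH:7][CH2:6]O[CH2:4]1>>C[Si](C)(C)[c:3]1[cH:7][cH:6]o[cH:4]1.[H][H]`. As drawn, from left to right, this step is a loss of dihydrogen from a five-membered ring (a 1,4-elimination across the ring).

Which molecule do you start from? It is a five-membered ring of four carbons and one oxygen, a dihydrofuran. Walk round it with me: the oxygen is bonded to C4 and to C6, C4 to C3, C3 to C7 by the ring's one double bond, and C7 to C6. What sits at each reacting atom? C4 is a methylene carbon between the oxygen and C3, and H4 is one of its two hydrogens. C6 is a methylene carbon too, between the oxygen and C7, and H6 is one of its two hydrogens. C3 carries the trimethylsilyl group, joined through silicon, and bears no hydrogen. C7 bears one hydrogen. Where do the departing hydrogens come from, then? One comes from each carbon flanking the oxygen. H6-H4 is the one new bond, and it joins these two atoms in a free dihydrogen molecule. How does the carbon skeleton answer? C3-C4 rises to a double bond, C6-C7 rises to a double bond, and C7-C3 drops to a single bond. What is new in the product? It is a furan ring with two double bonds, in which C4 and C6 each bear one hydrogen and the trimethylsilyl group stays on C3.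

Barriers from the reactant at its lowest located minimum, in electronic energy, in the gas phase, on geometries optimised at B3LYP-D3(BJ)/def2-SVP. At B3LYP-D3(BJ)/def2-SVP this step's barrier is 50.2 kcal/mol, at B3LYP-D3(BJ)/def2-TZVP 52.0 kcal/mol: a move by +1.8 kcal/mol. Eight of ten of the 149 steps of its class computed alike show a move between +0.3 kcal/mol and +1.7 kcal/mol, with a median of +0.9 kcal/mol: this step lies over the upper end of that span. The barrier at B3LYP-D3(BJ)/def2-SVP with the class's median added came within 0.8 kcal/mol of the barrier at B3LYP-D3(BJ)/def2-TZVP in eight of ten or more of these steps: allow for as much on a next step of the class. Held against this step: the sum, 51.1 kcal/mol, lies 0.9 kcal/mol from the barrier at B3LYP-D3(BJ)/def2-TZVP, 52.0 kcal/mol: outside the allowance.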